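Notes on this pair, structures before anything else. The azomethine imine is `O=C1CC[N+:4](=[CH2:5])[N-:6]1`: a five-membered ring with N4 carrying a formal plus and the exocyclic methylene C5, and N6 carrying a formal minus. N4 and N6 are bonded to each other. N6 sits right next to the ring carbonyl, and two methylene groups link that carbonyl back to N4. The alkyne is `c1coc(C[C:2]#[CH:8])n1`: C8 is the terminal carbon and bears a hydrogen, while C2 bears the oxazolylmethyl group, with a methylene linking C2 to the oxazole ring. The reacting ends are C5 and N6 on the one molecule, C2 and C8 on the other, and there are two ways to pair them.

Pairing one is the substituted carbon at carbon path, drawn as `O=C1CC[N+:4](=[CH2:5])[N-:6]1.c1coc(C[C:2]#[CH:8])n1>>O=C1CC[N:4]2[CH2:5][C:2](Cc3ncco3)=[CH:8][N:6]12`: C5-C2 and N6-C8 form, giving `O=C1CC[N:4]2[CH2:5][C:2](Cc3ncco3)=[CH:8][N:6]12`. Pairing two is the substituted carbon at nitrogen path: C5-C8 and N6-C2 form, giving `O=C1CC[N:4]2[CH2:5][CH:8]=[C:2](Cc3ncco3)[N:6]12`. Two bonds form on each path, and C5-N4 drops to a single bond and C2-C8 to a double bond on both. Bookkeeping reminder: C2 stays the substituted carbon and C8 the terminal one throughout, and the partners swap. The oxazolylmethyl group ends up on a carbon bonded to C5 in one product and on a carbon bonded to N6 in the other.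

The forecaster reasoned that the polarity of the azomethine imine should set the regiochemistry. The forecaster argued that N6 should be the nucleophilic end since it bears the formal negative charge. It reasoned that C5 should be the electrophilic end as the iminium carbon. To the forecaster, C8 would be the more accessible and more electrophilic alkyne carbon, though the second point is probably mistaken, as the terminal carbon of such an alkyne is usually the more nucleophilic one. The forecaster reasoned that the alkyl-type group on C2 would push electron density toward C8. The forecaster expected that N6 would bond to C8 and C5 to C2. The forecaster pictured the substituent on C2 stabilising the positive character developing there, but this reasoning is mistaken, as an electrophile bonding to C2 leaves positive character on C8. By the same mistake, it judged that the other pairing would put positive character on the unstabilised C8, whereas an electrophile bonding to C8 leaves it on C2. The forecaster expected that the substituted carbon at carbon path would have the lower barrier. The forecaster guessed a size for the gap as well.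

For the conventions, here the level is ωB97M-V/def2-TZVP//B3LYP-D3(BJ)/def2-SVP in the gas phase, energies are told in electronic energy and a barrier is measured from the separated molecules, save where something else is named. On the ordering of the two paths: the blind forecast that the substituted carbon at carbon path would have the lower barrier does not hold: the barrier in electronic energy above the separated molecules at ωB97M-V/def2-TZVP//B3LYP-D3(BJ)/def2-SVP in the gas phase on the substituted carbon at nitrogen path, 4.5 kcal/mol, is lower than that on the substituted carbon at carbon path, 7.9 kcal/mol. The blind forecast of 2.5 kcal/mol for the gap by which the substituted carbon at carbon path would lie below the other, both barriers taken in electronic energy above the separated molecules at ωB97M-V/def2-TZVP//B3LYP-D3(BJ)/def2-SVP in the gas phase, came out 5.9 kcal/mol too large.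

Next question: how far have the new bonds come at each transition state? For the bookkeeping, the bond orders are of Wiberg's kind, in the IAO basis, at B3LYP-D3(BJ)/def2-SVP. Take the substituted carbon at carbon path. C5-C2 has covered 33% of the way to its product bond order at the transition state of the substituted carbon at carbon path, and N6-C8 has covered 26% of the way to its product bond order. On average the two forming bonds stand at 29% of their change in bond order.

Now the pairing of C5 with C8 and N6 with C2. C5-C8 has covered 35% of the way to its product bond order at the transition state of the substituted carbon at nitrogen path, and N6-C2 has covered 20% of the way to its product bond order. On average the two forming bonds stand at 28% of their change in bond order.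

Back to the two saddle points as rivals. Side by side, the barrier in electronic energy above the separated molecules at ωB97M-V/def2-TZVP//B3LYP-D3(BJ)/def2-SVP in the gas phase of the substituted carbon at nitrogen path lies 3.4 kcal/mol below that of the substituted carbon at carbon path. The substituted carbon at nitrogen path is favoured over the substituted carbon at carbon path, of the paths computed.

What can be set beside each other at the two transition states? On overall progress, the mean share of their change in bond order that the two forming bonds have made at the transition state of the substituted carbon at carbon path, 29%, and that at the transition state of the substituted carbon at nitrogen path, 28%, are about the same. On how evenly the two new bonds have moved, the synchronicity at the transition state of the substituted carbon at carbon path, 0.89, is larger than that at the transition state of the substituted carbon at nitrogen path, 0.73. For the position along the path, the transition state is early in both paths.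

Now the product end of each path. In the calculation, the reaction energy in electronic energy between the separate, relaxed molecules of the two sides at ωB97M-V/def2-TZVP//B3LYP-D3(BJ)/def2-SVP in the gas phase on the substituted carbon at carbon path, -60.3 kcal/mol, is higher than that on the substituted carbon at nitrogen path, -61.7 kcal/mol. Repeating the barriers with the functional behind the geometries, the barrier in electronic energy above the separated molecules at B3LYP-D3(BJ)/def2-SVP in the gas phase on the substituted carbon at carbon path, 2.8 kcal/mol, is higher than that on the substituted carbon at nitrogen path, -1.1 kcal/mol.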